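Start with the groups around the reacting atoms: one carbon carries both an amino group and a hydroxyl group, and the carbon next to it bears a methylene end through a double bond and an imine side chain. The reaction as drawn is `[H]/N=C(\C)[C:8](=[CH2:1])[CH:2](N)[OH:6]>>[H]/N=C(\C)[C:8]1([OH:6])[CH2:1][CH:2]1N`. The steps of one class all share one pattern of changing bonds between the same elements; in this step a carbon-carbon bond forms, a carbon-oxygen bond forms, a carbon-oxygen bond breaks and a carbon-carbon double bond becomes a single bond; the members are steps that start from one molecule, taken from a public data set and computed anew. The class takes in which changing bonds share an atom and leaves out all else in a structure; in size the members go up to 10 non-hydrogen atoms.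

The reactant is a single open-chain molecule with its branch point at C8. This alkene carbon is double-bonded to the methylene carbon C1 and single-bonded to C2 and to the imine carbon, which carries a methyl group and a nitrogen with one hydrogen. C2 bears one hydrogen, the amino group and the hydroxyl oxygen O6. In the step, O6 leaves C2 and ends up on C8: C2-O6 breaks and C8-O6 forms. In the same step C2-C1 forms, and C8-C1 drops to a single bond. At the saddle point the reacting atoms C1, C2, O6 and C8 form a ring of four atoms. The product is a cyclopropane with C1, C2 and C8 as its three ring atoms: C8 now bears the hydroxyl group and the imine side chain, C2 the amino group and one hydrogen, and C1 two hydrogens.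

Barriers from the minimum at the reactant end of the path, in electronic energy, in the gas phase, on geometries optimised at B3LYP-D3(BJ)/def2-SVP. At M06-2X/def2-TZVP this step's barrier is 66.1 kcal/mol, at ωB97M-V/def2-TZVP 63.4 kcal/mol: a move by -2.7 kcal/mol. Eight of ten of the 125 steps of its class computed alike show a move between -3.8 kcal/mol and -1.8 kcal/mol, with a median of -2.7 kcal/mol: this step lies inside that span. The barrier at ωB97M-V/def2-TZVP of a next step computed alike is estimated by its barrier at M06-2X/def2-TZVP with the class's median added, give or take 1.1 kcal/mol: eight of ten or more of the counted steps lay inside. This step's own barriers, 66.1 kcal/mol at M06-2X/def2-TZVP and 63.4 kcal/mol at ωB97M-V/def2-TZVP, differ by 2.7 kcal/mol; adding the median gives 63.4 kcal/mol and leaves 0.0 kcal/mol: within the allowance. The 125 steps counted include this step.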